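On seeing the structures, the forecaster pictured a formyl group walking along a three-carbon frame. The reactant is `C/[CH:8]=[CH:2]\[CH:9](N)[CH:3]=O` and the product is `C[CH:8]([CH:3]=O)/[CH:2]=[CH:9]\N`. C3 is the carbonyl carbon of the formyl group. C9 bears the amino group, C8 bears the methyl group, and C2 stands between them.

What has to change can be read off the drawings. C9-C3 breaks and C3-C8 forms. C2-C8 drops to a single bond. C9-C2 rises to a double bond. Nothing else in the molecule is touched. The reacting atoms C3, C9, C2 and C8 close a ring of four atoms at the transition state.

What would such a transition state look like? The forecaster pictured C3 as a bridge that would be partly bonded to both C9 and C8. It reasoned that the three-carbon frame would carry delocalised electron density while the formyl group is under way.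

How high would the barrier be? The forecaster thought that the amino group on C9 would donate into the frame and steady the fragment from which the formyl group is departing. It reasoned that the carbonyl carbon would be a good acceptor partner in such a bridge. Both effects were expected to bring the barrier below that of a bare hydrocarbon shift of the same kind. The forecaster argued that a strong carbon-carbon sigma bond would still have to stretch considerably before the new one could form, so the guessed barrier stayed large.

Where on the path would the saddle point lie? The forecaster reasoned that the product would gain from conjugation of the nitrogen lone pair with the new double bond. The step was therefore expected to run mildly downhill. A mildly downhill, strongly bridged migration should, in the forecaster's view, have a central transition state with both partial bonds long. The forming bond was expected to be a bit longer than the breaking one, because the forecaster thought that the end near nitrogen would grip the formyl carbon more tightly.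

Now to the optimised structures, beginning with the bond that breaks. It starts from a C9-C3 distance of 1.53 Å at the reactant end of the path. At the saddle point the calculation finds a C9-C3 distance of 2.12 Å at the transition state. On this length, the forecast of 2.10 Å for C9-C3 was 0.02 Å too short, which counts as a hit.

The bond that forms is the next question. The saddle point shows a C3-C8 distance of 2.16 Å, and the path ends with a C3-C8 distance of 1.52 Å at the product end of the path. The blind forecast of 2.25 Å for C3-C8 at the transition state was 0.09 Å too long, which counts as a hit.

How far have the two bonds come in terms of electrons? A word on the measure is needed: by bond order is meant the Wiberg bond order in the IAO basis, by charge the IAO charge, at B3LYP-D3(BJ)/def2-SVP. The bridge carries a C9-C3 bond order of 0.30 at the transition state and a C3-C8 bond order of 0.33. Within the frame the computed values are a C9-C2 bond order of 1.19 and a C2-C8 bond order of 1.21. Counted as progress, C9-C3 stands at 69% of its change in bond order, while C3-C8 stands at 32% of its change in bond order. For the pair, the two forming and breaking bonds have made 51% of their change in bond order on average. As to the place of the saddle point on the path, the blind forecast that the transition state would be central holds: this is a central transition state.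

What does the motion over the saddle point consist of? The structure has a single imaginary frequency of 383i cm-1. In that motion C3-C8 makes up 60% of the stretching of the two forming and breaking bonds in the imaginary mode, and C9-C3 makes up 40% of the stretching of the two forming and breaking bonds in the imaginary mode.

The energies remain. Their convention comes before them: barriers are counted from the minimum at the reactant end of the path; unless something else is named they are given in electronic energy, in the gas phase, at M06-2X/def2-TZVP//B3LYP-D3(BJ)/def2-SVP. From one end of the path to the other the calculation gives a reaction energy of -4.5 kcal/mol in electronic energy between the minima at the two ends of the path at M06-2X/def2-TZVP//B3LYP-D3(BJ)/def2-SVP in the gas phase.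

How high is the climb? One level yields a 48.4 kcal/mol barrier in electronic energy above the minimum at the reactant end of the path at B3LYP-D3(BJ)/def2-SVP in the gas phase. Another level yields a 54.3 kcal/mol barrier in electronic energy above the minimum at the reactant end of the path at ωB97M-V/def2-TZVP//B3LYP-D3(BJ)/def2-SVP in the gas phase. The reference level of this text returns a 51.5 kcal/mol barrier in electronic energy above the minimum at the reactant end of the path at M06-2X/def2-TZVP//B3LYP-D3(BJ)/def2-SVP in the gas phase. For this quantity, the blind forecast of 35.0 kcal/mol for the barrier in electronic energy above the minimum at the reactant end of the path at M06-2X/def2-TZVP//B3LYP-D3(BJ)/def2-SVP in the gas phase was 16.5 kcal/mol too low.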